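What exactly changes when this ring gives up its nitrogen atoms, and how high is the barrier on the way there?

Start with the drawing, where a methoxy group and a side chain carrying an ester group sit on the ring carbon: `CC(=O)OCC[C@@:3]1([O:7]C)[N:6]=[N:8]1>>CC(=O)OCC[C:3][O:7]C.[N:6]#[N:8]`.

As drawn, from left to right, this step is a loss of dinitrogen from a diazirine to a carbene.

The reactant, `C[O:7][C:3]1(CCOC(C)=O)[N:6]=[N:8]1`, holds a ring of three members, one carbon and two nitrogens, and the two nitrogens share a double bond. In the labelled drawing the ring carbon is C3 and the nitrogens are N6 and N8. C3 bears no hydrogen: its four bonds go to N6, to N8, to the methoxy oxygen O7 and to a methylene carbon of the side chain. O7 carries a methyl group. The side chain runs through two methylene carbons to the ester oxygen, and that oxygen carries an acetyl group. The ester group thus stands outside the ring, separated from C3 by the two methylene carbons.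

Two bonds break in this step, C3-N6 and C3-N8. These are the two ring bonds that C3 has, and with them the ring is gone. O7-C3 is drawn as a single bond on both sides of the arrow. Two species stand on the right. One is `[N:6]#[N:8]`, in which N6 and N8 share a triple bond and bear nothing else. The other is `C[O:7][C:3]CCOC(C)=O`, in which C3 bears two substituents, O7 with its methyl group and the methylene carbon of the side chain.

In this class one molecule passes through the saddle point; level, geometries and harmonic frequencies: B3LYP-D3(BJ)/def2-SVP, gas phase; both barriers count from the reactant at its lowest located minimum.

Vibrations keep half a quantum each even at absolute zero: the zero-point energy; its change on the way to the saddle point goes into the barrier.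

In electronic energy 28.4 kcal/mol, with zero-point energy 26.7 kcal/mol: this reaction's correction comes to -1.7 kcal/mol.

53 reactions counted for the class: a median correction of -2.0 kcal/mol, four in five between -2.4 kcal/mol and -1.7 kcal/mol.

For a further reaction of the class: its electronic barrier less 2.0 kcal/mol, margin 0.4 kcal/mol: enough in at least four of five counted reactions.

Here: 28.4 kcal/mol less 2.0 kcal/mol leaves 26.4 kcal/mol, against 26.7 kcal/mol computed: 0.3 kcal/mol apart, inside the margin.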